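Start with what sits on and next to the reacting atoms, as drawn: `C[C:3]1=[CH:2][C@@H:6]2[C:9](=O)[O:7][C@H:8]1[C:1](C(F)(F)F)=[C:4]2C>>C[c:3]1[cH:2][cH:6][c:4](C)[c:1](C(F)(F)F)[cH:8]1.O=[C:9]=[O:7]`. As drawn, from left to right, this step is a retro-Diels-Alder loss of carbon dioxide from the bicyclic adduct of a 2-pyrone and an alkyne.

The reactant has C6 and C8 as its two bridgeheads, each carrying one hydrogen. Three bridges of two atoms link them: C2 and C3, C4 and C1, and the ester bridge of C9 and O7. C9 is a carbonyl carbon, bonded to C6 and to O7, and O7 is bonded to C8. Next to C6 stand C2, with its hydrogen, and C4, with a methyl group. Next to C8 stand C3, with a methyl group, and C1, with the trifluoromethyl group. C2-C3 and C4-C1 are the two carbon-carbon double bonds of the reactant. C6 and C8 are also its two stereocentres; the product has none.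

The product side has two molecules. One is carbon dioxide, made up of C9, O7 and the carbonyl oxygen. The other is a benzene ring of C2, C3, C8, C1, C4 and C6, with its two methyl groups para to each other on C3 and C4, the trifluoromethyl group on C1, and hydrogens on C2, C6 and C8.

Two bonds break: C6-C9 and C8-O7. No new bond joins atoms that were apart in the reactant. O7-C9 rises to a double bond. C6-C2, C6-C4, C3-C8 and C8-C1, single in the reactant, and C2-C3 and C4-C1, double in it, are all ring bonds of the benzene ring in the product.

Both levels are run on one set of geometries, from B3LYP-D3(BJ)/def2-SVP; by reaction energy is meant the difference between the separate, relaxed molecules of the two sides; all energies are electronic energies in the gas phase. The reaction energy of this step is -43.9 kcal/mol at B3LYP-D3(BJ)/def2-SVP, -49.0 kcal/mol at B3LYP-D3(BJ)/def2-TZVP: a shift of -5.1 kcal/mol. In this class, with 367 steps counted, the median shift is -5.2 kcal/mol and eight of ten fall between -6.1 kcal/mol and -4.8 kcal/mol; this step is among those counted and lies inside that span. For a further step in this class, the class's rule gives that step's reaction energy at B3LYP-D3(BJ)/def2-TZVP as the one at B3LYP-D3(BJ)/def2-SVP less 5.2 kcal/mol, allowing 0.9 kcal/mol, as far as that span reaches from the median; that margin is on the change of level alone. On this step: -43.9 kcal/mol less 5.2 kcal/mol gives -49.1 kcal/mol, where B3LYP-D3(BJ)/def2-TZVP gives -49.0 kcal/mol; the difference, 0.1 kcal/mol, is inside the margin. This step's reaction energy is better taken from ωB97M-V/def2-TZVP, which on the same geometries gives -40.5 kcal/mol.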